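The reactant `C/[C:6](=[N:3]\c1ccc(Br)cc1)[O:7][c:9]1ccccc1` is an aryl imidate, with a methyl group on C6, a para-bromophenyl ring on N3 and a phenyl ring on O7, joined through its ring carbon C9. Both ring carbons next to C9 bear hydrogen, and the phenyl ring carries no further substituent. Both rings are six-membered, all-carbon rings. The product `C[C:6]([N:3](c1ccc(Br)cc1)[c:9]1ccccc1)=[O:7]` is a tertiary amide: an acetyl unit on a nitrogen that also bears the two aryl rings. Reactant and product are neutral isomers, built from the same atoms. The step drawn here, read from left to right, is a Chapman rearrangement. In the reactant, the four atoms C9, O7, C6 and N3 form an unbranched chain, with C6 bonded to both heteroatoms. C9-O7 breaks and C9-N3 forms in the same step, and the phenyl ring, attached through C9 on both sides, passes from O7 to N3. Within the same chain, O7-C6 rises to a double bond and C6-N3 drops to a single bond. O7 has two bonded neighbours in the reactant, C6 and C9, and in the product it is bonded to C6 alone, as a carbonyl oxygen. N3 has two carbon neighbours in the reactant, C6 and a ring carbon of the para-bromophenyl group, and in the product C9 is its third. The class is one in which one molecule becomes another; the level is B3LYP-D3(BJ)/def2-SVP in the gas phase, for geometries and harmonic frequencies too; the two reaction energies told here are taken between the reactant and the product, each at its lowest located minimum, as the product side's energy less the reactant side's; 298.15 K, every species an ideal gas at 1 atm. The correction of this step is +1.3 kcal/mol: its reaction energy is -16.0 kcal/mol in electronic energy and -14.7 kcal/mol in free energy. By itself the entropy term is +0.9 kcal/mol: no molecule is gained or lost, so little free motion is traded for vibration or back; the remaining +0.4 kcal/mol of the correction comes from zero-point energy and thermal enthalpy. For the 14,077 computed steps of whatever class in which one molecule becomes another, the largest with 26 non-hydrogen atoms, 0.0 kcal/mol is the median correction, and from -1.7 kcal/mol to +2.8 kcal/mol lie four in five; so a step of no known class is estimated by its electronic reaction energy unchanged, with 2.8 kcal/mol as the margin. Within the class, over 151 counted steps, the correction has its median at +1.0 kcal/mol; +0.4 kcal/mol to +1.9 kcal/mol holds four of five; this step's own correction lies inside that range. With the class known, add 1.0 kcal/mol to a further step's electronic reaction energy to get the one in free energy, with a margin of 0.9 kcal/mol, as far as that range reaches from the median; the margins told here describe the correction's spread, not the reaction energy's accuracy. This step by the coarser rule: -16.0 kcal/mol unchanged, against -14.7 kcal/mol from the calculation, a gap of 1.3 kcal/mol, inside that rule's margin of 2.8 kcal/mol. By the class's rule the estimate is -16.0 kcal/mol plus 1.0 kcal/mol, or -15.0 kcal/mol: a gap of 0.3 kcal/mol to the computed -14.7 kcal/mol, inside that rule's margin of 0.9 kcal/mol; here the class's rule comes nearer.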